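The structures come first: `CC(C)(C(=O)C(F)(F)F)[C:3]#[CH:8].C[S:2][OH:5]>>CC(C)(C(=O)C(F)(F)F)[C:3](=[CH2:8])[S@:2](C)=[O:5]`. C8 is the terminal alkyne carbon and bears one hydrogen. Its neighbour C3 bears a quaternary carbon with two methyl groups and a ketone carbonyl, and that carbonyl carries a trifluoromethyl group. On the other molecule, S2 bears a methyl group and O5, and O5 bears H5.

Partner A is `[CH:8]#[C:3]C(C)(C)C(=O)C(F)(F)F`, which bears C3 and C8, and partner B is `C[S:2][OH:5]`, which bears S2, O5 and H5.

The step drawn here, read from left to right, is a syn addition of a sulfenic acid to an alkyne over five centres, giving the vinyl sulfoxide.

Which bonds have to change? C8 takes H5 and C3 takes S2, so two bonds form, C8-H5 and C3-S2, while O5-H5 breaks. The triple bond C8-C3 is drawn double in the product, and so is the single bond S2-O5. Are these changes parts of a single event, and what does the path look like between the two ends? The path has a single stage, and its saddle point has a single imaginary frequency of 705i cm-1.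

What moves in that mode? C8-H5 makes up 56% of the stretching of the three forming and breaking bonds in the imaginary mode, O5-H5 makes up 41% of the stretching of the three forming and breaking bonds in the imaginary mode and C3-S2 makes up 3% of the stretching of the three forming and breaking bonds in the imaginary mode.

How long are the three bonds at the saddle point? The optimised structure has 1.47 Å for C8-H5 and 2.38 Å for C3-S2 and 1.14 Å for O5-H5 at the transition state. For comparison, the path begins with an O5-H5 distance of 0.98 Å at the reactant end of the path and ends with a C8-H5 distance of 1.10 Å at the product end of the path and a C3-S2 distance of 1.86 Å.

How far has each bond come on its way? A measure is needed for this. By bond order is meant the Wiberg bond order in the IAO basis, by charge the IAO charge, at B3LYP-D3(BJ)/def2-SVP. C8-H5 has made 36% of its change in bond order at the transition state, C3-S2 has made 47% of its change in bond order and O5-H5 has made 36% of its change in bond order. And the triple bond between the two alkyne carbons? The saddle point holds C8-C3 with a bond order of 2.35.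

Do the two bonds at the travelling hydrogen move as a pair? Along the path O5-H5 and C8-H5 change together, and at the transition state, O5-H5 and C8-H5 are about equally far along.

Where does the saddle point lie between the two ends? On average the three forming and breaking bonds stand at 39% of their change in bond order at the transition state, and this is an early transition state.

Which partner gives electrons on the way there? Partner B has given up 0.19 e of charge at the transition state, and partner A has taken up 0.19 e of charge at the transition state. At sulfur, the path has S2 with a charge of 0.37 e at the reactant end of the path and then S2 with a charge of 0.62 e at the transition state. On the frontier orbitals, the gap from the HOMO of partner B to the LUMO of partner A at B3LYP-D3(BJ)/def2-SVP, 4.2 eV, is smaller than the gap from the HOMO of partner A to the LUMO of partner B at B3LYP-D3(BJ)/def2-SVP, 7.5 eV.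

Now the energy enters. The level here is ωB97M-V/def2-TZVP//B3LYP-D3(BJ)/def2-SVP in the gas phase and the kind of energy electronic energy, save where another is named; a barrier is measured from the separated molecules. How high is the saddle point above the two molecules? On the geometries optimised at B3LYP-D3(BJ)/def2-SVP, the saddle point's and those of the minima on both sides, the barrier in electronic energy above the separated molecules in the gas phase comes to 3.6 kcal/mol at B3LYP-D3(BJ)/def2-SVP, 13.2 kcal/mol at B3LYP/6-31G(d), 11.1 kcal/mol at M06-2X/def2-TZVP and 10.7 kcal/mol at ωB97M-V/def2-TZVP.

What does it cost to bend each partner into its shape at the saddle point? The electronic distortion energy of partner A at B3LYP-D3(BJ)/def2-SVP in the gas phase, 21.8 kcal/mol, is larger than that of partner B, 16.4 kcal/mol. The attraction between the two bent partners enters the balance as well: the 21.8 kcal/mol of electronic energy to distort partner A, the 16.4 kcal/mol of electronic energy to distort partner B and the electronic interaction energy of -34.6 kcal/mol between them add up to the barrier of 3.6 kcal/mol in electronic energy above the separated molecules at B3LYP-D3(BJ)/def2-SVP in the gas phase.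

Where does the step end? The calculation arrives at a -31.8 kcal/mol reaction energy at ωB97M-V/def2-TZVP//B3LYP-D3(BJ)/def2-SVP in the gas phase, in electronic energy, between the separate, relaxed molecules of the two sides.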